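Given `CCOC(=O)[C:4]1=[CH:1][C@H:2]2[C:7](=O)[O:5][C@@H:10]1[C:3](C(F)(F)F)=[CH:6]2>>O=[C:7]=[O:5].CCOC(=O)[c:4]1[cH:10][c:3](C(F)(F)F)[cH:6][cH:2][cH:1]1`, which bonds change, and what barrier does the calculation give for this step? The bonds C2-C7 and C10-O5 have to break, and no new bond joins two atoms that were apart in the reactant. The step drawn here, read from left to right, is a retro-Diels-Alder loss of carbon dioxide from the bicyclic adduct of a 2-pyrone and an alkyne. The reactant `CCOC(=O)[C:4]1=[CH:1][C@@H:2]2[CH:6]=[C:3](C(F)(F)F)[C@H:10]1[O:5][C:7]2=O` contains a six-membered carbocycle of C1, C2, C6, C3, C10 and C4, with double bonds at C1-C4 and C6-C3. C2 and C10 are its bridgeheads, and each bears one hydrogen. A two-atom lactone bridge spans them: C7 is bonded to C2, O5 is bonded to C10, and C7 and O5 are bonded to each other. C7 is the carbonyl carbon of this bridge and carries the carbonyl oxygen. C1 and C6 each bear one hydrogen and are both joined to C2. C4 lies between C1 and C10 and bears the ethyl ester group. C3 lies between C6 and C10 and bears the trifluoromethyl group. In the departing fragment, O5-C7 rises to a double bond, giving the linear molecule `O=C=O`. The carbocycle becomes the benzene ring of `CCOC(=O)[c:4]1[cH:1][cH:2][cH:6][c:3](C(F)(F)F)[cH:10]1`, where C2 and C10 each bear one hydrogen and two ring neighbours, and the ester group on C4 and the trifluoromethyl group on C3 stand meta to each other, with C10 between them. On geometries from B3LYP-D3(BJ)/def2-SVP throughout: electronic energies in the gas phase, with barriers from the reactant at its lowest located minimum. 14.8 kcal/mol at B3LYP-D3(BJ)/def2-SVP, 13.1 kcal/mol at B3LYP-D3(BJ)/def2-TZVP: this step's barrier moves by -1.7 kcal/mol between the two. In its class, 357 steps computed alike, the same change comes to -1.6 kcal/mol in the median and to between -2.0 kcal/mol and -1.3 kcal/mol in eight of ten: this step lies inside that span. Take the barrier at B3LYP-D3(BJ)/def2-SVP of a next step computed alike and add the median of its class; the barrier at B3LYP-D3(BJ)/def2-TZVP should lie within 0.4 kcal/mol of that: it held in eight of ten or more of these steps. Taken as it is, this step's barrier at B3LYP-D3(BJ)/def2-SVP misses the one at B3LYP-D3(BJ)/def2-TZVP by 1.7 kcal/mol; the class's median added gives a sum of 13.2 kcal/mol, 0.1 kcal/mol away: within the allowance. The 357 steps counted include this step.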